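`[O:5]=[C:1]([N:2]1[CH2:7][C@@H](CC[CH2:4]1)n1c2ncnc(N)c2c(n1)-c1cc2cc[nH]c2nc1)/[CH:3]=[C:6](/C#N)C1CC1`

The part that moves is the bond C1-N2. I want the whole molecule in front of me, and here it is: `[O:5]=[C:1]([N:2]1[CH2:7][C@@H](CC[CH2:4]1)n1c2ncnc(N)c2c(n1)-c1cc2cc[nH]c2nc1)/[CH:3]=[C:6](/C#N)C1CC1`. On one side of the bond, C1 holds O5 and C3. On the other side, N2 sits in a piperidine ring and holds C4 and C7. No bond forms or breaks: this is a turn about the bond from carbon to nitrogen of a tertiary amide. I read outward from there. C3 is an alkene carbon bonded to C6, and C6 carries a cyano group and a cyclopropyl ring. C4 and C7 are both methylene carbons. C7 is bonded to the ring carbon that carries a pyrazolopyrimidine, and that group bears an amino group and a pyrrolopyridine. The source of both geometries and energies is the neural network potential OrbMol v2.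

Given a note on the starting form, the drawing and the kind of step, and no number, the forecaster read C1-N2 as a partial double bond, because the lone pair on N2 delocalised into the carbonyl at C1, and took the barrier to be mostly lost resonance, with N2 pyramidalising at the transition state as its lone pair left conjugation with the carbonyl. The forecaster reasoned that C4 and C7 were both methylenes, with the heteroaryl group one atom further out, and judged that the start and end forms would differ very little in energy. It thought that the vinyl group on C1 competed with donation from nitrogen and weakened the amide a little, which lowered the barrier against a simple acetamide. It judged that the cyano group on C6 partly offset this by making the carbonyl more demanding of the nitrogen lone pair. It also held that the alkene slightly crowded the planar amide and that twisting relieved this strain, again lowering the barrier. It reasoned that the gas phase offered no polar surroundings to stabilise the more polar planar form, which lowered the barrier further. It pictured the axis stretching at the saddle point as the bond lost its double-bond character.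

Now I take the numbers in order. Values are gas-phase electronic energy, counted from the first minimum. I find a 15.9 kcal/mol barrier. The path was followed from one initial conformer. On the barrier the forecaster offered 14.5 kcal/mol, which is 1.4 kcal/mol too low. I check the two ends next. The end lies at 0.1 kcal/mol against the start, which counts as level. C4 and C7 trade places: C4 is on the side of O5 before the turn, C7 after the turn. I follow the ring carbons by their torsions. Before the turn the torsion angle O5-C1-N2-C4 is about -5°, at the saddle point 63°, after the turn about 155°. Before the turn the torsion angle O5-C1-N2-C7 is about -160°, at the transition state -65°, after the turn about 5°. Next I turn to the geometry. C1-N2 runs from 1.36 Å through 1.43 Å at the saddle point to 1.37 Å. The forecast of 1.45 Å for the axis at the saddle point lay 0.02 Å too long. I look at the shape around the ring end. The angle sum at N2 moves from 356° through about 340° at the saddle to 355°. At the transition state both groups on N2 lean toward O5, one on each face of the carbonyl plane. Then I look at the acyl end. C3-C1 turns as well on the way. The twist about C3-C1 (zero when flat) is about 35° before the turn, about 0° in the transition structure and about 40° after the turn. At the saddle point C1-C3 measures 1.48 Å; it is 1.49 Å before the turn and 1.50 Å after the turn. At the transition state C1-O5 comes to 1.21 Å; it is 1.22 Å before the turn and 1.22 Å after the turn. I add a word on the energies. OrbMol v2 mimics ωB97M-V with def2-TZVPD. I end with one limit of this work. Only one of the two ways over the top was computed.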